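A: Start with the drawn reactant, `[H]/N=[C:6]1\[O:3][CH2:7][C@@H:9]1N`. It is a ring of four atoms: O3, C6, C9 and C7. C6 carries an exocyclic imine nitrogen with one hydrogen. C9 carries an amino group and is the stereocentre. C7 is a plain methylene between O3 and C9.

B: And the products?

A: `N[CH:9]=[CH2:7]` and `N=[C:6]=[O:3]`. The amino group stays on C9, the imine nitrogen stays on C6. So the ring comes apart into two fragments.

B: Name the bonds.

A: C9-C6 breaks and C7-O3 breaks. C9-C7 rises to a double bond in the enamine. O3-C6 rises to a double bond in the second fragment.

B: Opposite edges of the ring are cut, the other two edges are kept. What do the reacting atoms look like at the saddle point?

A: There they form a ring of four atoms, the same four labels.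

B: Then the open questions. How high is the barrier for this cleavage? How does the number depend on the level chosen for the energy? And where do the two fragments lie against the reactant?

A: A convention before any energy: unless something else is named, an energy here is an electronic energy at B3LYP-D3(BJ)/def2-SVP in the gas phase, and a barrier is counted from the minimum at the reactant end of the path. The saddle point and both minima were optimised there, and every other level is a single point on those structures.

B: Begin with the geometry's own level.

A: For the cleavage the calculation finds a barrier in electronic energy above the minimum at the reactant end of the path at B3LYP-D3(BJ)/def2-SVP in the gas phase that comes to 51.1 kcal/mol. The products come with a reaction energy in electronic energy between the minima at the two ends of the path at B3LYP-D3(BJ)/def2-SVP in the gas phase that comes to -13.3 kcal/mol.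

B: Next, the same method with the dispersion term taken off.

A: That yields a barrier in electronic energy above the minimum at the reactant end of the path at B3LYP/def2-SVP//B3LYP-D3(BJ)/def2-SVP in the gas phase that comes to 52.0 kcal/mol. As for the term itself, at B3LYP-D3(BJ)/def2-SVP, in electronic energy, the D3(BJ) dispersion term moves the barrier, counted from the minimum at the reactant end of the path, by 0.9 kcal/mol, which counts as about the same. On the product side this level has a reaction energy in electronic energy between the minima at the two ends of the path at B3LYP/def2-SVP//B3LYP-D3(BJ)/def2-SVP in the gas phase that comes to -14.7 kcal/mol.

B: And the remaining level?

A: Its single points give a barrier in electronic energy above the minimum at the reactant end of the path at ωB97M-V/def2-TZVP//B3LYP-D3(BJ)/def2-SVP in the gas phase that comes to 54.6 kcal/mol. For the fragments it has a reaction energy in electronic energy between the minima at the two ends of the path at ωB97M-V/def2-TZVP//B3LYP-D3(BJ)/def2-SVP in the gas phase that comes to -9.7 kcal/mol.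

B: What is the shift of the barrier against the geometry's own level?

A: Computed on the same structures, in electronic energy in the gas phase, the change from B3LYP-D3(BJ)/def2-SVP to ωB97M-V/def2-TZVP//B3LYP-D3(BJ)/def2-SVP raises the barrier, counted from the minimum at the reactant end of the path, by 3.5 kcal/mol.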